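Trust nothing here that the drawing does not show, and start with the drawing itself: `CN=[C:3]=[N:7]c1ccccc1OC.C[C:4](=[O:9])[OH:1]>>C/N=[C:3](/[NH:7]c1ccccc1OC)[O:9][C:4](C)=[O:1]`. The carbodiimide, `CN=[C:3]=[N:7]c1ccccc1OC`, has C3 standing between two nitrogens, and C3 is drawn with a double bond to each. One of those nitrogens carries a methyl group. The other, N7, carries a benzene ring, and the ring carbon next to the one joined to N7 holds a methoxy group. The acid, `C[C:4](=[O:9])[OH:1]`, has C4 with a methyl group, a double bond to O9 and a single bond to O1, and O1 holds H1. The right-hand side is drawn as `C/N=C(/Nc1ccccc1OC)OC(C)=O`.

The step drawn here, read from left to right, is an addition of a carboxylic acid to a carbodiimide over a ring of six, giving the O-acylisourea.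

Compare the two sides. H1 has left O1 and sits on N7, and O9, the oxygen drawn double in the acid, is now joined to C3. So N7-H1 forms, C3-O9 forms and O1-H1 breaks. Around these, N7-C3 drops to a single bond, O9-C4 drops to a single bond and C4-O1 rises to a double bond. The drawing is silent on the timing of these changes and on their price.

For the numbers that come, unless something else is named, an energy here is an electronic energy at B3LYP-D3(BJ)/def2-SVP in the gas phase and a barrier is counted from the complex of the two partners. For the bonds, bond orders are Wiberg bond orders in the IAO basis.

Take C3-O9: how far apart are its atoms, and where does H1 stand between O1 and N7? 4% of the way along the stretch of the path in which the bonds change, the electronic energy at B3LYP-D3(BJ)/def2-SVP in the gas phase lies 7.4 kcal/mol above the complex of the two partners; N7-H1 measures 1.64 Å (bond order 0.17), C3-O9 measures 2.40 Å (0.04), O1-H1 measures 1.01 Å (0.68).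

Now the saddle point. Where does the transition state lie? The transition state is reached at 38% of the stretch of the path in which the bonds change. How high does it stand? The calculation finds a barrier of 19.1 kcal/mol above the complex of the two partners, in electronic energy at B3LYP-D3(BJ)/def2-SVP in the gas phase. Beside it stands a barrier of 20.0 kcal/mol above the complex of the two partners, in electronic energy at ωB97M-V/def2-TZVP//B3LYP-D3(BJ)/def2-SVP in the gas phase.

H1 is the atom to watch next. Do O1-H1 and N7-H1 change one after the other, or together? Along the path O1-H1 and N7-H1 change together. What is the evidence for each of the two? N7-H1 has made half of its change by 35% of the stretch of the path in which the bonds change; O1-H1 has made half of its change by 35% of that stretch. And at what point of the stretch does C3-O9 reach the midway mark of its own change? C3-O9 has made half of its change by 51% of that stretch. Along the path the bonds change in one stage.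

Is the saddle point early or late, judged by its bond orders? At the transition state the three forming and breaking bonds stand, on average, at 50% of their change in bond order; under 40% counts as early and over 60% as late, so it is central; the per cent of the stretch measures something else, the place on the way.

Look again at H1 and O9: how much bond order does O1-H1 still hold further along, and how much does C3-O9 hold by then? 77% of the way along the stretch of the path in which the bonds change, the electronic energy at B3LYP-D3(BJ)/def2-SVP in the gas phase lies 8.8 kcal/mol above the complex of the two partners; N7-H1 measures 1.02 Å (bond order 0.78), C3-O9 measures 1.53 Å (0.79), O1-H1 measures 1.66 Å (0.10). The path goes on beyond the point at 77% of that stretch: the energy there is still 9.0 kcal/mol above the minimum at the product end of the path. The calculation gives a -0.2 kcal/mol reaction energy between the minima at the two ends of the path, in electronic energy at B3LYP-D3(BJ)/def2-SVP in the gas phase.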